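We have two bonds to break and one to make in `CN(C)C(=O)[C@@H:4]1[CH:2]=[CH:5][CH2:7][CH:9]=[CH:11]1>>CN(C)C(=O)[c:4]1[cH:2][cH:5][cH:7][cH:9][cH:11]1.[H][H]`: H4-C4 and C7-H7 break, and H4-H7 forms. As drawn, from left to right, this step is a loss of dihydrogen from a cyclohexa-1,4-diene to an arene. Reading round the six-membered ring, we see that C4 and C7 are the two saturated carbons, separated by C2 and C5 on one side and by C11 and C9 on the other. The dimethylamide group stands on C4, which also carries H4. The drawn double bonds of the reactant are C2-C5 and C9-C11, and on the right the ring is an arene.

Let us mark the one saddle point on the board and ask some plain questions. How high is it? When we say "the barrier", which number do we mean? What happens to that number as we pass from one kind of energy to the next? And from where do we start the count?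

We fix our convention now: the level is ωB97M-V/def2-TZVP//B3LYP-D3(BJ)/def2-SVP in the gas phase and the energies are given in electronic energy, unless something else is named; a barrier is counted from the reactant at its lowest located minimum. For this saddle point the calculation arrives at a barrier in electronic energy above the reactant at its lowest located minimum at ωB97M-V/def2-TZVP//B3LYP-D3(BJ)/def2-SVP in the gas phase that comes to 50.0 kcal/mol.

Now the zero-point energy comes in, and going from electronic energy to electronic energy with zero-point energy at B3LYP-D3(BJ)/def2-SVP in the gas phase lowers the barrier, counted from the reactant at its lowest located minimum, by 5.0 kcal/mol. On that count we write down a barrier in electronic energy with zero-point energy above the reactant at its lowest located minimum at ωB97M-V/def2-TZVP//B3LYP-D3(BJ)/def2-SVP in the gas phase that comes to 45.0 kcal/mol.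

The enthalpy of activation is the heat taken up at constant pressure on going from the reactant to the saddle point. Next on the board comes a barrier in enthalpy above the reactant at its lowest located minimum at ωB97M-V/def2-TZVP//B3LYP-D3(BJ)/def2-SVP in the gas phase that comes to 44.6 kcal/mol.

For the free energy in its harmonic form, the calculation has a barrier in free energy (harmonic, 1 atm) above the reactant at its lowest located minimum at ωB97M-V/def2-TZVP//B3LYP-D3(BJ)/def2-SVP in the gas phase that comes to 45.5 kcal/mol. Then we turn to the low modes, and the treatment after Grimme leaves us with a barrier in free energy (low modes after Grimme, 1 atm) above the reactant at its lowest located minimum at ωB97M-V/def2-TZVP//B3LYP-D3(BJ)/def2-SVP in the gas phase that comes to 45.4 kcal/mol.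

The remaining change on our list is the standard state. The harmonic treatment now stands at a barrier in free energy (harmonic, 1 M) above the reactant at its lowest located minimum at ωB97M-V/def2-TZVP//B3LYP-D3(BJ)/def2-SVP in the gas phase that comes to 45.5 kcal/mol. With the low modes after Grimme, we carry forward a barrier in free energy (low modes after Grimme, 1 M) above the reactant at its lowest located minimum at ωB97M-V/def2-TZVP//B3LYP-D3(BJ)/def2-SVP in the gas phase that comes to 45.4 kcal/mol.

From where do we count? The left side of the drawing holds one molecule, and the minimum at the reactant end of the path is a starting point of its own: from it we have a barrier in electronic energy above the minimum at the reactant end of the path at ωB97M-V/def2-TZVP//B3LYP-D3(BJ)/def2-SVP in the gas phase that comes to 50.0 kcal/mol.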